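`C1C[N+:5]([O-:2])=[CH:4]C1.CCC[C:8]#[C:7]C`

The ring in which the bonds change at the saddle point has five atoms, O2, N5, C4, C7 and C8, and they come from the two molecules of `C1C[N+:5]([O-:2])=[CH:4]C1.CCC[C:8]#[C:7]C>>CCC[C:8]1=[C:7](C)[C@H:4]2CCC[N:5]2[O:2]1`. As drawn, from left to right, this step is a 1,3-dipolar cycloaddition of a nitrone to an alkyne.

On the left, `[O-:2][N+:5]1=[CH:4]CCC1` carries a ring of five atoms in which N5 bears the positive charge, stands double-bonded to C4 and is joined to O2, which bears the negative charge. Its partner `C[C:7]#[C:8]CCC` has the triple bond C7-C8, with a methyl group on C7 and a propyl group on C8. Two bonds form, C4-C7 and O2-C8. On the right, C4-N5 drops to a single bond, and C7 and C8 stand joined by a double bond.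

The saddle point and the minima on both sides were optimised at B3LYP-D3(BJ)/def2-SVP; each of the other levels in this discussion is a single point on those structures. What does each single point do to the barrier? How high is the barrier at each level? What energy separates the two sides of the reaction? What follows is electronic energy at B3LYP-D3(BJ)/def2-SVP in the gas phase, with each barrier counted from the separated molecules, wherever nothing else is named.

Three of the levels share a functional and differ in basis set, and they come in turn. For the first of them, going from B3LYP-D3(BJ)/def2-SVP to ωB97X-D/def2-SVP//B3LYP-D3(BJ)/def2-SVP, in electronic energy in the gas phase, raises the barrier, counted from the separated molecules, by 2.5 kcal/mol. For the second, going from B3LYP-D3(BJ)/def2-SVP to ωB97X-D/6-311+G(d,p)//B3LYP-D3(BJ)/def2-SVP, in electronic energy in the gas phase, raises the barrier, counted from the separated molecules, by 5.5 kcal/mol. For the third, going from B3LYP-D3(BJ)/def2-SVP to ωB97X-D/def2-TZVP//B3LYP-D3(BJ)/def2-SVP, in electronic energy in the gas phase, raises the barrier, counted from the separated molecules, by 7.1 kcal/mol. Two further levels bring other functionals. With the next one, going from B3LYP-D3(BJ)/def2-SVP to PBE0-D3(BJ)/def2-TZVP//B3LYP-D3(BJ)/def2-SVP, in electronic energy in the gas phase, raises the barrier, counted from the separated molecules, by 3.2 kcal/mol. With the final one, going from B3LYP-D3(BJ)/def2-SVP to M06-2X/def2-TZVP//B3LYP-D3(BJ)/def2-SVP, in electronic energy in the gas phase, raises the barrier, counted from the separated molecules, by 6.6 kcal/mol.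

Now the heights themselves, beginning where the geometry was found. The calculation assigns the step a 10.5 kcal/mol barrier in electronic energy above the separated molecules at B3LYP-D3(BJ)/def2-SVP in the gas phase. The series with the shared functional opens with a 13.0 kcal/mol barrier in electronic energy above the separated molecules at ωB97X-D/def2-SVP//B3LYP-D3(BJ)/def2-SVP in the gas phase. Its second member returns a 16.0 kcal/mol barrier in electronic energy above the separated molecules at ωB97X-D/6-311+G(d,p)//B3LYP-D3(BJ)/def2-SVP in the gas phase. Its third member returns a 17.6 kcal/mol barrier in electronic energy above the separated molecules at ωB97X-D/def2-TZVP//B3LYP-D3(BJ)/def2-SVP in the gas phase. The next single point yields a 13.7 kcal/mol barrier in electronic energy above the separated molecules at PBE0-D3(BJ)/def2-TZVP//B3LYP-D3(BJ)/def2-SVP in the gas phase. The final single point leaves the step with a 17.1 kcal/mol barrier in electronic energy above the separated molecules at M06-2X/def2-TZVP//B3LYP-D3(BJ)/def2-SVP in the gas phase.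

Now the two ends of the step, with the levels in the same order. The step comes out with a reaction energy that comes to -47.8 kcal/mol in electronic energy between the separate, relaxed molecules of the two sides at B3LYP-D3(BJ)/def2-SVP in the gas phase. The first single point brings a reaction energy that comes to -52.8 kcal/mol in electronic energy between the separate, relaxed molecules of the two sides at ωB97X-D/def2-SVP//B3LYP-D3(BJ)/def2-SVP in the gas phase. The second brings a reaction energy that comes to -46.6 kcal/mol in electronic energy between the separate, relaxed molecules of the two sides at ωB97X-D/6-311+G(d,p)//B3LYP-D3(BJ)/def2-SVP in the gas phase. The third brings a reaction energy that comes to -45.6 kcal/mol in electronic energy between the separate, relaxed molecules of the two sides at ωB97X-D/def2-TZVP//B3LYP-D3(BJ)/def2-SVP in the gas phase. The fourth yields a reaction energy that comes to -48.0 kcal/mol in electronic energy between the separate, relaxed molecules of the two sides at PBE0-D3(BJ)/def2-TZVP//B3LYP-D3(BJ)/def2-SVP in the gas phase. The fifth yields a reaction energy that comes to -45.1 kcal/mol in electronic energy between the separate, relaxed molecules of the two sides at M06-2X/def2-TZVP//B3LYP-D3(BJ)/def2-SVP in the gas phase.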